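Methyl groups, a carbonyl group and a fluorinated benzene ring sit around the reacting atoms of `C/[N:8]=[C:6](\C)[O:1][C:3](=O)c1cc(F)cc(F)c1`, and the product side is `C[N:8]([C:6](C)=[O:1])[C:3](=O)c1cc(F)cc(F)c1`. As drawn, from left to right, this step is a Mumm rearrangement.

In the reactant, C6 carries a methyl group and has two further partners: N8 through a double bond and O1 through a single bond. N8 bears a methyl group of its own, which gives it two carbon partners, that methyl carbon and C6. O1 links C6 to C3, the carbon of a carbonyl group. C3 is attached to the benzene ring, and that ring has two fluorine atoms, each meta to the ring carbon bound to C3. No atom on either side carries a formal charge.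

The product is an imide. N8 has three carbon partners there: its methyl carbon, C6 and C3. C6 and C3 each belong to a carbonyl group, and C6 bears a methyl group, which makes it the carbon of an acetyl group on N8. N8-C3 is the new bond on the product side, and O1-C3 is gone. C6-O1 rises to a double bond, with O1 as the carbonyl oxygen of the acetyl group. C6-N8 drops to a single bond. The chain O1, C6, N8 is the path of the acyl group: C3 is bound to one end of that chain in the reactant and to the other end in the product, and C3 passes from O1 to N8.

Only the level of the energy changes: the geometries are those of B3LYP-D3(BJ)/def2-SVP; all energies are electronic energies in the gas phase; reaction energies are differences between the reactant and the product, each at its lowest located minimum. This step's reaction energy is -15.8 kcal/mol at B3LYP-D3(BJ)/def2-SVP and -14.1 kcal/mol at ωB97M-V/def2-TZVP: the reaction energy shifts by +1.7 kcal/mol. Among the 147 steps counted for this class, the same change of level shifts the reaction energy by +2.3 kcal/mol in the median, by +1.5 kcal/mol to +3.1 kcal/mol in eight of ten; among those counted, this step lies inside that span. As to a further step of the class, the class's rule gives its reaction energy at ωB97M-V/def2-TZVP as the one at B3LYP-D3(BJ)/def2-SVP plus 2.3 kcal/mol, allowing 0.8 kcal/mol, as far as that span reaches from the median; it is the shift's spread that the margin measures: how near either level comes to the true value is another matter. Applied to this step, the rule turns -15.8 kcal/mol into -13.5 kcal/mol (plus 2.3 kcal/mol), where ωB97M-V/def2-TZVP gives -14.1 kcal/mol; the difference, 0.6 kcal/mol, is inside the margin.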